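`C[C:5](=[CH2:1])[CH-:8][N+:3]#[C:7]c1ccc(F)cc1`

A para-fluorophenyl group sits on C7 and a methyl group on C5 in the step drawn as `C[C:5](=[CH2:1])[CH-:8][N+:3]#[C:7]c1ccc(F)cc1>>C[C:5]1=[CH:8][N:3]=[C:7](c2ccc(F)cc2)[CH2:1]1`. The step drawn here, read from left to right, is a 1,5-electrocyclisation of a C-vinyl nitrile ylide. The reactant `[CH2:1]=[C:5](C)[CH-:8][N+:3]#[C:7]c1ccc(F)cc1` is an open chain of five heavy atoms. It starts at the methylene end C1, which is double-bonded to C5. Next comes C8, which carries one hydrogen and the formal negative charge. Then comes N3, which carries the formal positive charge and is triple-bonded to C7, a carbon with the aryl ring and no hydrogen. C1 and C7 are the two ends of this chain, and the new bond joins them: C7-C1 forms. C5-C1 drops to a single bond, C8-C5 rises to a double bond, and C7-N3 goes from triple to double as drawn. The product `C[C:5]1=[CH:8][N:3]=[C:7](c2ccc(F)cc2)[CH2:1]1` is a neutral five-membered ring made of C1, C5, C8, N3 and C7, in which C1 is a ring methylene between C5 and C7. On geometries from B3LYP-D3(BJ)/def2-SVP throughout: electronic energies in the gas phase, with barriers from the reactant at its lowest located minimum. 12.8 kcal/mol at B3LYP-D3(BJ)/def2-SVP, 10.6 kcal/mol at ωB97M-V/def2-TZVP: this step's barrier moves by -2.2 kcal/mol between the two. The 145 steps of its class computed alike show -2.7 kcal/mol in the median for that change, eight of ten between -3.6 kcal/mol and -2.0 kcal/mol: this step lies inside that span. The class's median added to the barrier at B3LYP-D3(BJ)/def2-SVP estimates the barrier at ωB97M-V/def2-TZVP for a next step computed alike, 0.9 kcal/mol being the allowance: for eight of ten or more of the counted steps the allowance was enough. With no median added, this step's two barriers, 12.8 kcal/mol and 10.6 kcal/mol, are 2.2 kcal/mol apart; the sum with the median is 10.1 kcal/mol, 0.5 kcal/mol the distance left: within the allowance. This step belongs to the 145 steps counted.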